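If this chlorinated four-membered ring opens, in which two ways can it go, and how high is the barrier on each?

Let us start with what stands on the drawing. In `O=[C:5]1[CH:4]=[C:9](c2ccccc2)[C@H:6]1Cl` the ring has four atoms. C5 carries the carbonyl oxygen, C4 carries one hydrogen and is double-bonded to C9, C9 carries the phenyl group, and C6 carries one hydrogen and the chlorine atom. C6 is the stereocentre, and a single bond joins it to C5. The partner `O=[C:5]1[CH:4]=[C:9](c2ccccc2)[C@@H:6]1Cl` has the opposite configuration at C6 and is the mirror image.

Both paths change the same bonds. C5-C6 breaks and the ring opens. C5-C4 rises to a double bond, which gives the ketene unit. C9-C6 rises to a double bond, and C4-C9 drops to a single bond. The paths go by the geometry of the new alkene: `O=[C:5]1[CH:4]=[C:9](c2ccccc2)[C@H:6]1Cl>>O=[C:5]=[CH:4]/[C:9](c1ccccc1)=[CH:6]/Cl` is the Z-alkene path, ending in `O=C=C/C(=C/Cl)c1ccccc1`, and `O=[C:5]1[CH:4]=[C:9](c2ccccc2)[C@@H:6]1Cl>>O=[C:5]=[CH:4]/[C:9](c1ccccc1)=[CH:6]\Cl` is the E-alkene path, ending in `O=C=C/C(=C\Cl)c1ccccc1`. The two paths are drawn from mirror-image reactants, but either enantiomer can take either path.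

Now, what would one expect from the structures alone? The forecaster reasoned that chlorine would swing outward on the Z-alkene path and inward on the E-alkene path. The forecaster pictured chlorine as a pi donor with lone pairs. The forecaster argued that an inward lone pair would be forced against the filled, developing pi density. An outward lone pair should avoid that repulsion and should gain from overlap with the emptying sigma orbital. The phenyl group on C9 was thought to act alike on both paths. The forecaster judged that contact between an outward chlorine and the phenyl group would arise late and would count for little. The forecaster expected that the Z-alkene path would have the lower barrier by a clear gap.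

What follows is electronic energy at ωB97M-V/def2-TZVP on geometries from B3LYP-D3(BJ)/def2-SVP in the gas phase wherever nothing else is named, with each barrier counted from the reactant at its lowest located minimum. The blind forecast that the Z-alkene path would have the lower barrier holds: the barrier in electronic energy above the reactant at its lowest located minimum at ωB97M-V/def2-TZVP//B3LYP-D3(BJ)/def2-SVP in the gas phase on the E-alkene path, 34.5 kcal/mol, is higher than that on the Z-alkene path, 26.3 kcal/mol. On the size of the gap between the two paths, the blind forecast of 5.0 kcal/mol for the gap by which the Z-alkene path would lie below the other, both barriers taken in electronic energy above the reactant at its lowest located minimum at ωB97M-V/def2-TZVP//B3LYP-D3(BJ)/def2-SVP in the gas phase, came out 3.2 kcal/mol too small. The barrier in electronic energy above the reactant at its lowest located minimum at ωB97M-V/def2-TZVP//B3LYP-D3(BJ)/def2-SVP in the gas phase of the Z-alkene path lies 8.2 kcal/mol below that of the E-alkene path, and the Z-alkene path is favoured over the E-alkene path, of the paths computed.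

What sets the two saddle points apart? Take the ring bond that opens, and begin with a word on terms: by bond order is meant the Wiberg bond order in the IAO basis, at B3LYP-D3(BJ)/def2-SVP. In the optimised structures, C5-C6 at the E-alkene transition state, 2.16 Å, is longer than that bond at the Z-alkene transition state, 2.11 Å. As for how far that bond has come, the share of its change in bond order that C5-C6 has made at the E-alkene transition state, 61%, and that at the Z-alkene transition state, 59%, are about the same. Along the path, the Z-alkene transition state is central, while the E-alkene transition state is late.

Now look at the two ends of the reaction. The reaction energy in electronic energy between the separate, relaxed molecules of the two sides at ωB97M-V/def2-TZVP//B3LYP-D3(BJ)/def2-SVP in the gas phase on the E-alkene path, 1.1 kcal/mol, is lower than that on the Z-alkene path, 2.6 kcal/mol. Finally, we can read the barriers at the level of the geometries: the barrier in electronic energy above the reactant at its lowest located minimum at B3LYP-D3(BJ)/def2-SVP in the gas phase on the Z-alkene path, 23.4 kcal/mol, is lower than that on the E-alkene path, 32.5 kcal/mol.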